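The bonds that form and break are read from this step of a cobalt hydride alkene complex: `[CoH:5]<-1(<-[C-]#[O+])(<-[CH2:4]=[CH:1]1CO/N=C1\c2ccccc2N=C1c1c2ccccc2[nH]c1)(<-[P:3](C)(C)C)<-[C-]#[O+]>>[Co:5](<-[P:3](C)(C)C)([C@H:1]([CH3:4])CO/N=C1\c2c(N=C1c1c[nH]c3c1cccc3)cccc2)(<-[C-]#[O+])<-[C-]#[O+]`. C4-H5 forms, and Co5-H5 and Co5-C4 pass into an agostic contact. In kind, the step is an insertion of an alkene into a cobalt-hydrogen bond that gives the branched alkyl. C1 and C4 are the alkene carbons held side-on by Co5, and H5 is the hydride on the metal. In the starting complex Co5 carries trimethylphosphine and two carbon monoxide ligands. Both geometries and energies were computed with a neural network potential named OrbMol v2; OrbMol v2 approximates ωB97M-V/def2-TZVPD, and a small network trained at that level on similar steps corrected geometries and energies alike. At the start P3 stands opposite H5 on Co5, and at the end it stands beside H5. C1 carries a methylene group on the oxygen of an oxime, and the ring of that oxime carries an indole. In the end structure C1 is bonded to Co5, and C4 has become a methyl group.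

The forecaster had the structures, the type of step, the method and a remark on the start, and no number. The forecaster read the metal as saturated, holding a hydride, two carbonyls, a trimethylphosphine and a monosubstituted alkene, and it treated the large oxime and indole portion as a spectator far from the metal. It reasoned that insertion required the alkene to turn until C4 and C1 lay in the plane containing the metal and H5, and it judged the lost back-donation the main extra penalty. It expected the strongly donating phosphine opposite H5 to enrich the hydride and weaken its bond, which helped transfer to C4, while the carbonyls kept the metal electrophilic and the alkene activated. From the ease of first-row hydride migrations it expected a low to moderate barrier. It judged the product a secondary alkyl on an unsaturated centre, which gave up the alkene and gained only a metal-carbon bond, probably with an agostic contact from the new methyl group. It weighed the electron-withdrawing oxygen beside the alkyl, a small help, against crowding at C1 and expected a slightly uphill step. It reasoned that a mildly endothermic step placed the saddle somewhat late, with H5 bridging and only a moderate stretch of Co5-H5.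

The verdicts begin with the energies. Numbers mean gas-phase electronic energy, counted from the first minimum. The step passes over a 9.9 kcal/mol barrier. A single initial conformer lies behind the barrier. For the barrier the guess stood at 13.0 kcal/mol, 3.1 kcal/mol too high. The second minimum sits 1.2 kcal/mol above the first, which leaves a return barrier of 8.7 kcal/mol. The guess of 4.0 kcal/mol for the end minus the start turned out 2.8 kcal/mol too high.

The lengths at the moving hydrogen come next. At the transition state C4-H5 is 1.66 Å, in the product form 1.16 Å, and the guess for C4-H5 at the saddle, 1.62 Å, was 0.04 Å too short. Co5-H5 moves from 1.46 Å through 1.49 Å at the saddle point to 1.78 Å, and for Co5-H5 at the transition state the guess was 1.55 Å, 0.06 Å too long. Co5-C4 measures 2.10 Å in the transition structure, against 2.05 Å in the reactant form and 2.22 Å in the product form. C1-C4 goes from 1.40 Å through 1.41 Å at the saddle to 1.50 Å. Co5-C1 moves from 2.04 Å in the transition structure to 1.95 Å in the product form. The angle C1-Co5-H5 is 88° at the saddle point, and the angle Co5-H5-C4 measures 83° at the saddle. Co5-P3 goes from 2.23 Å in the reactant form to 2.18 Å in the transition state and to 2.21 Å in the product form. At the start the alkene lies across the line from Co5 to H5, and at the transition state it is still partly turned. At the end H5 and C4 are held by Co5 in an agostic contact that is not drawn.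

The conditions of the treatment close this account. One arrangement of the ligands was computed, and no other reactive group of the molecule was examined. The complex was taken as a singlet at all three points. Electronic energies include no zero-point energy, while a hydrogen moves in this step. The calculation did not choose which carbon ends on cobalt; the drawing set it.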